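`O=[C:1]1[O:5][C@@H:2]2[CH:3]=[CH:8][C@@:7]1(F)[CH:10]=[C:9]2C1CC1`

What does a cyclopropyl group on C9 change in this reaction?

Begin with the reaction as drawn: `O=[C:1]1[O:5][C@@H:2]2[CH:3]=[CH:8][C@@:7]1(F)[CH:10]=[C:9]2C1CC1>>O=[C:1]=[O:5].F[c:7]1[cH:8][cH:3][cH:2][c:9](C2CC2)[cH:10]1`. C2 carries the ring oxygen O5, and C7 carries the fluorine and the carbonyl carbon C1. Two bonds break, C7-C1 and C2-O5, and C1 and O5 leave as carbon dioxide. O5-C1 rises to a double bond in that molecule. The six carbons left behind form the aromatic ring, where C7-C8, C7-C10, C3-C2 and C2-C9 gain double-bond character. Now find the group that varies. It stands on C9, which is bonded to C2 and doubly bonded to C10. C9 itself loses no bond, so the change sits right next to a reacting atom. The hydrogen member, `O=[C:1]1[O:5][C@H:2]2[CH:9]=[CH:10][C@:7]1(F)[CH:8]=[CH:3]2`, has a hydrogen on C9 and is otherwise the same.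

What should that group do? The forecaster reasoned that the carbon-oxygen bond would run ahead of the carbon-carbon bond. It reasoned that C2 would take on positive, allylic character shared with C9 and C10, which is wrong for C9, since an allyl cation carries its charge on the end carbons and not the middle one. On that mistaken premise, the forecaster expected the cyclopropyl group to feed electrons into this system through its bent bonds. That help, it thought, should stabilise the transition state more than the neutral reactant. The forecaster concluded that the cyclopropyl member would have the lower barrier. It also guessed a size for the gap.

Unless something else is named, an energy here is an electronic energy at ωB97M-V/def2-TZVP on geometries from B3LYP-D3(BJ)/def2-SVP in the gas phase, and a barrier is counted from the reactant at its lowest located minimum. Take the direction of the effect: the blind forecast that the cyclopropyl member would have the lower barrier does not hold: the barrier in electronic energy above the reactant at its lowest located minimum at ωB97M-V/def2-TZVP//B3LYP-D3(BJ)/def2-SVP in the gas phase for the cyclopropyl member, 19.3 kcal/mol, is higher than that for the hydrogen member, 18.0 kcal/mol. The blind forecast of 1.5 kcal/mol for the gap by which the cyclopropyl member would lie below the other, both barriers taken in electronic energy above the reactant at its lowest located minimum at ωB97M-V/def2-TZVP//B3LYP-D3(BJ)/def2-SVP in the gas phase, came out 2.8 kcal/mol too large. In the calculation, the barrier in electronic energy above the reactant at its lowest located minimum at ωB97M-V/def2-TZVP//B3LYP-D3(BJ)/def2-SVP in the gas phase of the cyclopropyl member lies 1.3 kcal/mol above that of the hydrogen member.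

Now open up each transition state. The group stands next to C2. The bond to ask about is therefore C2-O5, and then C7-C1. The bond orders are of Wiberg's kind, in the IAO basis, at B3LYP-D3(BJ)/def2-SVP. C2-O5 is further along than C7-C1 at the transition state of the cyclopropyl member. Turning to the other member, at the transition state of the hydrogen member, C7-C1 is less advanced than C2-O5. Set the two structures side by side: the two members are about the same in the C7-C1 distance, the C2-O5 distance, the share of its change in bond order that C7-C1 has made and the share of its change in bond order that C2-O5 has made, all at the transition state. As for the place on the path, the transition state is early in both members.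

Where does the step end? At the far side of the path, the reaction energy in electronic energy between the separate, relaxed molecules of the two sides at ωB97M-V/def2-TZVP//B3LYP-D3(BJ)/def2-SVP in the gas phase for the cyclopropyl member, -46.7 kcal/mol, is higher than that for the hydrogen member, -48.9 kcal/mol. For the barriers once more, the barrier in electronic energy above the reactant at its lowest located minimum at B3LYP-D3(BJ)/def2-SVP in the gas phase for the cyclopropyl member, 14.3 kcal/mol, is higher than that for the hydrogen member, 13.1 kcal/mol.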